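Two bonds have to break in `CC(C)C[C:1]1=[CH:4][CH2:7][C:3](=[O:5])[C@@H:8]1C>>CC(C)C/[C:1]([CH:4]=[CH2:7])=[CH:8]\C.[C-:3]#[O+:5]`: C7-C3 and C8-C3. No bond forms. As drawn, the five-membered ring holds C1, C4, C7, C3 and C8, with a double bond between C1 and C4, the carbonyl group at C3, an isobutyl group on C1 and a methyl group on C8. With both ring bonds gone, C3 and O5 leave as carbon monoxide, and the four remaining ring carbons make up an open chain. C7-C4 rises to a double bond, C1-C8 rises to a double bond, C3-O5 rises to a triple bond, and C4-C1 drops to a single bond. As drawn, from left to right, this step is a cheletropic loss of carbon monoxide from a cyclic ketone to a diene.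

How high the saddle point lies cannot be read off the drawing, and a barrier is a barrier at some level. The saddle point and the minima on both sides were optimised at B3LYP-D3(BJ)/def2-SVP in the gas phase, and every other level here is a single point on those geometries. What has to be known? How high is the barrier at the geometry's own level? What do the other levels give for this saddle point? And how far does each number stand from the first, and in which direction?

Energies are given in electronic energy at B3LYP-D3(BJ)/def2-SVP in the gas phase, unless something else is named, and a barrier is counted from the reactant at its lowest located minimum. In the calculation, passing the saddle point that breaks C7-C3 and C8-C3 costs a 53.9 kcal/mol barrier in electronic energy above the reactant at its lowest located minimum at B3LYP-D3(BJ)/def2-SVP in the gas phase. A first single point yields a 52.7 kcal/mol barrier in electronic energy above the reactant at its lowest located minimum at B3LYP/6-31G(d)//B3LYP-D3(BJ)/def2-SVP in the gas phase. The second brings a 54.4 kcal/mol barrier in electronic energy above the reactant at its lowest located minimum at M06-2X/def2-TZVP//B3LYP-D3(BJ)/def2-SVP in the gas phase. The third comes out at a 60.9 kcal/mol barrier in electronic energy above the reactant at its lowest located minimum at PBE0-D3(BJ)/def2-SVP//B3LYP-D3(BJ)/def2-SVP in the gas phase. For the fourth, the computed value is a 57.1 kcal/mol barrier in electronic energy above the reactant at its lowest located minimum at PBE0-D3(BJ)/def2-TZVP//B3LYP-D3(BJ)/def2-SVP in the gas phase.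

What of the two sides of the step, `CC(C)CC1=CCC(=O)[C@@H]1C` on the left and `C=C/C(=C/C)CC(C)C` with `[C-]#[O+]` on the right? How far apart do they lie? At the geometry's own level, the step carries a 29.9 kcal/mol reaction energy in electronic energy between the separate, relaxed molecules of the two sides at B3LYP-D3(BJ)/def2-SVP in the gas phase. Single points on the same minima supply a 26.0 kcal/mol reaction energy in electronic energy between the separate, relaxed molecules of the two sides at B3LYP/6-31G(d)//B3LYP-D3(BJ)/def2-SVP in the gas phase, and then a 23.9 kcal/mol reaction energy in electronic energy between the separate, relaxed molecules of the two sides at M06-2X/def2-TZVP//B3LYP-D3(BJ)/def2-SVP in the gas phase. The remaining two are a 40.2 kcal/mol reaction energy in electronic energy between the separate, relaxed molecules of the two sides at PBE0-D3(BJ)/def2-SVP//B3LYP-D3(BJ)/def2-SVP in the gas phase and a 34.5 kcal/mol reaction energy in electronic energy between the separate, relaxed molecules of the two sides at PBE0-D3(BJ)/def2-TZVP//B3LYP-D3(BJ)/def2-SVP in the gas phase.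

Each single point can now be set against the geometry's own level, in the order used for the barriers. Going from B3LYP-D3(BJ)/def2-SVP to B3LYP/6-31G(d)//B3LYP-D3(BJ)/def2-SVP, in electronic energy in the gas phase, lowers the barrier, counted from the reactant at its lowest located minimum, by 1.2 kcal/mol. Next in line, going from B3LYP-D3(BJ)/def2-SVP to M06-2X/def2-TZVP//B3LYP-D3(BJ)/def2-SVP, in electronic energy in the gas phase, moves the barrier, counted from the reactant at its lowest located minimum, by 0.4 kcal/mol, which counts as about the same. The third single point comes after that: going from B3LYP-D3(BJ)/def2-SVP to PBE0-D3(BJ)/def2-SVP//B3LYP-D3(BJ)/def2-SVP, in electronic energy in the gas phase, raises the barrier, counted from the reactant at its lowest located minimum, by 6.9 kcal/mol. For the fourth, going from B3LYP-D3(BJ)/def2-SVP to PBE0-D3(BJ)/def2-TZVP//B3LYP-D3(BJ)/def2-SVP, in electronic energy in the gas phase, raises the barrier, counted from the reactant at its lowest located minimum, by 3.2 kcal/mol.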